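`C[C@H:8]1[CH2:9][NH:5][C@@H:2]1N`

An amino group sits on C2 and a methyl group on the neighbouring ring atom C8 in the reaction `C[C@H:8]1[CH2:9][NH:5][C@@H:2]1N>>C/[CH:8]=[CH:2]/N.[NH:5]=[CH2:9]`. The steps classed with this one are steps that start from one molecule, taken from two public data sets and computed anew; they share one pattern of bonds with it: a carbon-carbon bond breaks, a carbon-nitrogen bond breaks, a carbon-carbon single bond becomes a double bond and a carbon-nitrogen single bond becomes a double bond. The sorting looks at the changing bonds and at which of them share an atom, at nothing beyond in the molecule; the members hold up to 9 non-hydrogen atoms. The reactant `C[C@H:8]1[CH2:9][NH:5][C@@H:2]1N` is a saturated four-membered ring of three carbons and one nitrogen, joined in the sequence C2, C8, C9, N5 and back to C2. Besides its amino group, C2 carries one hydrogen and is bonded to the ring nitrogen N5; besides its methyl group, C8 carries one hydrogen. C9 is the ring methylene, and N5 is a secondary amine nitrogen with one hydrogen. C2 and C8 are stereocentres as drawn. Two ring bonds that share no atom are lost: C8-C9 breaks and C2-N5 breaks. At the saddle point the reacting atoms C2, C8, C9 and N5 form a ring of four atoms. The one molecule gives two. C2-C8 rises to a double bond in the enamine `C/[CH:8]=[CH:2]/N`, where C2 bears the amino group and one hydrogen, C8 bears the methyl group and one hydrogen, and the two groups stand trans as drawn. C9-N5 rises to a double bond in the imine `[CH2:9]=[NH:5]`, with a methylene end at C9 and one hydrogen on N5. One level throughout, B3LYP-D3(BJ)/def2-SVP, gas phase, geometries and harmonic frequencies included; in this class one molecule passes through the saddle point; each barrier is taken from the minimum at the reactant end of the path. The energy that vibrations keep at absolute zero, the zero-point energy, differs between starting point and saddle point: that difference is added to the electronic barrier. A correction of -3.8 kcal/mol leads from this step's barrier of 63.3 kcal/mol in electronic energy to 59.5 kcal/mol with zero-point energy. 77 steps counted for the class: a median correction of -3.1 kcal/mol, four in five between -3.9 kcal/mol and -1.9 kcal/mol; this step's correction lies inside that range. With only the electronic barrier of a further step in hand: take off 3.1 kcal/mol, keep 1.2 kcal/mol as margin; at least four of five counted steps lay inside. Here: 63.3 kcal/mol less 3.1 kcal/mol leaves 60.2 kcal/mol, against 59.5 kcal/mol computed: 0.7 kcal/mol apart, inside the margin.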